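`CC(C)O[C@H:6]1[CH:3]=[CH:1][O:7]1>>CC(C)O/[CH:6]=[CH:3]/[CH:1]=[O:7]`

`C[Si](C)(C)[C@H:6]1[CH:3]=[CH:1][O:7]1>>C[Si](C)(C)/[CH:6]=[CH:3]/[CH:1]=[O:7]`

As drawn, from left to right, either reaction is a four-electron ring opening of a 2H-oxete.

The single change between the two structures is the group on C6: the isopropoxy member carries an isopropoxy group, bound through its oxygen atom, and the trimethylsilyl member carries a trimethylsilyl group, bound through its silicon atom. Each reactant is a four-membered ring of three carbon atoms and one oxygen atom, with one carbon-carbon double bond. C6 is the saturated ring carbon, bonded to O7, C3, one hydrogen and the varied group. C1 is bonded to O7 and carries the double bond to C3. In both members, O7-C6 breaks and the ring opens. C3-C6 rises to a double bond, C1-C3 drops to a single bond, and O7-C1 rises to a double bond. The varied group stands directly on C6, an atom of the breaking bond. Each product is an open-chain unsaturated aldehyde, with C1 as the aldehyde carbon and the varied group on the alkene carbon C6.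

The numbers compared are electronic energies at B3LYP-D3(BJ)/def2-SVP; which barrier is the lower is said only for gaps over 1.0 kcal/mol; either member's barrier starts from the reactant at its lowest located minimum; one set of geometries, from the gas phase, serves both media. For the isopropoxy member the barrier in the gas phase is 9.4 kcal/mol, for the trimethylsilyl member it is 25.4 kcal/mol; the gap is 16.0 kcal/mol, and the lower barrier is the isopropoxy member's. The barriers in a conductor-like polarizable continuum model of toluene are 8.3 kcal/mol for the isopropoxy member and 24.7 kcal/mol for the trimethylsilyl member: the two lie 16.4 kcal/mol apart, and the isopropoxy member has the lower barrier. Set against the gas phase, the conductor-like model of toluene moves the isopropoxy member's barrier by -1.1 kcal/mol and the trimethylsilyl member's by -0.7 kcal/mol; with its sign, as the trimethylsilyl member's barrier less the isopropoxy member's, the gap reads +16.0 kcal/mol and then +16.4 kcal/mol: a move of 0.4 kcal/mol. Over 368 counted pairs, made of 264 reactions of this class, a gap moves by 0.2 kcal/mol in the median where a barrier moves by 1.0 kcal/mol (sizes alone), and by 0.5 kcal/mol or less in eight pairs of ten; among the 296 pairs with a called gap in the gas phase the order is the same in the conductor-like model of toluene for 289, the other way round for none and too close to call for 7; the count holds this pair too. With a further pair of the class in view, carry the gap over from the gas phase to the conductor-like model of toluene unchanged and allow 0.5 kcal/mol, which covers eight cases of ten; a barrier by itself moves by 1.0 kcal/mol in the median, at least twice as far as a gap (0.2 kcal/mol); what is counted is how the change of medium carries through a pair, not the error of the continuum model. Here the gap moves by 0.4 kcal/mol and so lies within the 0.5 kcal/mol that eight of ten keep; the order of the two holds, with the isopropoxy member the lower in the gas phase as in the conductor-like model of toluene.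

How often such an estimate holds was counted on some computed cases of the class; for further cases it may hold less often.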